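The forecaster pictured a compact, bridged arrangement as soon as it saw `[H]/[N:8]=[C:2](/C)[C:3](C)(N)[OH:9]` set beside `C[C:2]1([OH:9])[NH:8][C:3]1(C)N`. The drawn structures fix what has to happen. C3-N8 forms and C2-O9 forms, while C3-O9 breaks. The hydroxyl group moves from one carbon to its neighbour, and a three-membered ring of two carbons and one nitrogen closes, with the amino group staying where it was.

How high would the climb be? The forecaster reasoned that oxygen would be only partly bonded to either carbon while it crossed over. It thought that oxygen should make a poor bridge between two centres. The forecaster argued that the carbon-nitrogen double bond would have to be given up for two single bonds in a small ring. The amino group and the methyl groups were expected to ease the departure of the hydroxyl group somewhat, but the forecaster judged that this would only trim a very high barrier.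

Where on the path would the saddle point lie? The forecaster assumed that the ring compound should be less stable than the open imine. It concluded that the transition state should therefore be late. The new bond from nitrogen was expected to be close to its final length by then. The breaking bond to oxygen was expected to be stretched but not yet released, since the forecaster thought that oxygen would still need some hold on the carbon framework.

Now the geometry of the optimised saddle point, where the reacting atoms form a ring of four atoms. It carries a single imaginary frequency of 447i cm-1. For the ring-closing contact the calculation finds C3-N8 at 2.39 Å at the transition state, against C3-N8 at 1.49 Å at the product end of the path. The blind forecast of 1.85 Å for C3-N8 at the transition state came out 0.54 Å too short.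

The departing hydroxyl group is the next thing to look at. The path starts with C3-O9 at 1.44 Å at the reactant end of the path, and the saddle point has C3-O9 at 2.20 Å at the transition state. On this distance, the forecast of 1.95 Å for C3-O9 came out 0.25 Å too short.

What of the carbon that receives the oxygen? The optimised structure has C2-O9 at 1.72 Å, to be set beside C2-O9 at 1.40 Å at the product end of the path. In the motion across the saddle point, C2-O9 makes up 88% of the stretching of the three forming and breaking bonds in the imaginary mode.

Energy comes next, and a convention is needed for it: the level is ωB97M-V/def2-TZVP//B3LYP-D3(BJ)/def2-SVP in the gas phase and the energies are given in electronic energy, unless something else is named; a barrier is counted from the minimum at the reactant end of the path. The climb from the open imine comes out as a barrier in electronic energy above the minimum at the reactant end of the path at ωB97M-V/def2-TZVP//B3LYP-D3(BJ)/def2-SVP in the gas phase that comes to 56.0 kcal/mol. The blind forecast of 58.0 kcal/mol for the barrier in electronic energy above the minimum at the reactant end of the path at ωB97M-V/def2-TZVP//B3LYP-D3(BJ)/def2-SVP in the gas phase came out 2.0 kcal/mol too high, which counts as a hit. The ring compound is reached with a reaction energy in electronic energy between the minima at the two ends of the path at ωB97M-V/def2-TZVP//B3LYP-D3(BJ)/def2-SVP in the gas phase that comes to 11.9 kcal/mol.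

How far has each bond come at the top? A second convention applies here: by bond order is meant the Wiberg bond order in the IAO basis, by charge the IAO charge, at B3LYP-D3(BJ)/def2-SVP. For the bond that opens, C3-O9 has covered 82% of the way to its product bond order at the transition state. For the oxygen's new attachment, C2-O9 has covered 49% of the way to its product bond order, and for the ring closure, C3-N8 has covered 15% of the way to its product bond order. The imine bond shows a bond order of 1.45 for C2-N8. Over the whole set, on average the three forming and breaking bonds stand at 48% of their change in bond order. As to the place of the saddle point on the path, the blind forecast that the transition state would be late does not hold: the transition state is central.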